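`CO[c:7]1[cH:8][cH:4]o[cH:3]1.FC[CH:1]=[O:5]`

Let us begin with what stays the same in both reactions. On the board we have the five-membered ring `CO[c:7]1[cH:8][cH:4]o[cH:3]1`, with the methoxy group on C7, and in each case it meets an aldehyde whose carbon is C1 and whose oxygen is O5. C3 and C4 are the two ring carbons flanking the ring oxygen, and those are the atoms the aldehyde joins. The fluoro reaction is `CO[c:7]1[cH:8][cH:4]o[cH:3]1.FC[CH:1]=[O:5]>>CO[C:7]1=[CH:8][C@H:4]2O[C@@H:3]1[C@H:1](CF)[O:5]2`, and the ethoxycarbonyl reaction is `CO[c:7]1[cH:8][cH:4]o[cH:3]1.CCOC(=O)C[CH:1]=[O:5]>>CCOC(=O)C[C@@H:1]1[C@@H:3]2O[C@@H:4]([CH:8]=[C:7]2OC)[O:5]1`. In both, C3-C1 and C4-O5 form, C7-C8 rises to a double bond, and C1-O5 drops to a single bond.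

Now the one thing we have changed. The aldehyde carries either a fluoro or an ethoxycarbonyl group, and that group stands on the methylene carbon bonded to C1. C1 gains a bond, while the methylene carbon neither gains nor loses one. The varied group sits one atom away from a reacting atom. What does this do to the barrier? What happens at each of the two new bonds? And where does each step end?

Let us fix our terms: unless the sentence names something else, read every energy as electronic energy at ωB97M-V/def2-TZVP on geometries from B3LYP-D3(BJ)/def2-SVP in the gas phase and every barrier as measured from the separated molecules. For the two barriers, going from the fluoro member to the ethoxycarbonyl member raises the barrier in electronic energy above the separated molecules at ωB97M-V/def2-TZVP//B3LYP-D3(BJ)/def2-SVP in the gas phase by 1.1 kcal/mol, from 15.2 kcal/mol to 16.3 kcal/mol.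

Next we look inside the two transition states, and we need one more convention for that: the bond orders are of Wiberg's kind, in the IAO basis and the charges are IAO charges, at B3LYP-D3(BJ)/def2-SVP. The methylene carbon is bonded to C1. The next bond to ask about is C3-C1, and then the charges on the atoms that react. Here the two members are about the same in the C3-C1 distance, the charge on C3, the charge on C4, the charge on C1 and the charge on O5, all at the transition state. Let us write both saddle points on the board: the fluoro structure shows lengths of 1.81 Å for C3-C1 and 2.12 Å for C4-O5 at the transition state of the fluoro member, and the ethoxycarbonyl structure has lengths of 1.80 Å for C3-C1 and 2.07 Å for C4-O5 at the transition state of the ethoxycarbonyl member.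

That leaves the other new bond, at the opposite side of the aldehyde. Comparing the two, C4-O5 at the transition state of the ethoxycarbonyl member, 2.07 Å, is shorter than that bond at the transition state of the fluoro member, 2.12 Å.

Which of the two new bonds has come further within each member? In the calculation, at the transition state of the fluoro member, C3-C1 is further along than C4-O5, and at the transition state of the ethoxycarbonyl member, C4-O5 is less advanced than C3-C1. And where on the path do these saddle points stand? Here the transition state is central in both members.

Now to where each step ends, at the bridged bicyclic products. Between the two sides, the reaction energy in electronic energy between the separate, relaxed molecules of the two sides at ωB97M-V/def2-TZVP//B3LYP-D3(BJ)/def2-SVP in the gas phase for the fluoro member, -7.9 kcal/mol, and that for the ethoxycarbonyl member, -7.1 kcal/mol, are about the same.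

Let us take one more look at the barriers, this time from the geometry calculation: the barrier in electronic energy above the separated molecules at B3LYP-D3(BJ)/def2-SVP in the gas phase for the ethoxycarbonyl member, 14.1 kcal/mol, is higher than that for the fluoro member, 12.8 kcal/mol.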